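`c1cc([C:10]([CH:6]=[C:1]=[O:9])=[O:3])ccn1.C[C:4]#[CH:5]>>C[c:4]1[c:1](=[O:9])[cH:6][c:10](-c2ccncc2)[o:3][cH:5]1`

`C[Si](C)(C)[C:10](=[O:3])[CH:6]=[C:1]=[O:9].C[C:4]#[CH:5]>>C[Si](C)(C)[c:10]1[o:3][cH:5][c:4](C)[c:1](=[O:9])[cH:6]1`

The pair shown is made of two reactions of a single class: from left to right as drawn, a [4+2] cycloaddition of an alpha-oxoketene with an alkyne to a 4H-pyran-4-one each time.

Both reactions take the same alkyne on the left-hand side, with a methyl group on C4 and a hydrogen on C5, and the same chain in the partner: O3 double-bonded to C10, then C6, then C1, with O9 double-bonded to C1. In the 4-pyridyl member and in the trimethylsilyl member alike, the right-hand side is one molecule, a six-membered ring of O3, C10, C6, C1, C4 and C5, with O9 outside the ring as a carbonyl oxygen on C1. The ring has two new bonds, O3-C5 and C1-C4, and no pair of atoms bonded on the left stands unbonded on the right. O3-C10 drops to a single bond, C6-C1 drops to a single bond, and C10-C6 rises to a double bond. The triple bond C5-C4 is a double bond on the right.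

One group is changed, and it sits on C10. In the 4-pyridyl member it is a pyridine ring, joined through the carbon opposite its nitrogen. In the trimethylsilyl member it is a silicon carrying three methyl groups, joined through the silicon. On the left-hand side C10 is the carbonyl carbon; on the right-hand side it is the ring carbon between O3 and C6. On each side the group stands directly on an atom whose bonds change, one atom away from O3, an end of the new bond O3-C5, and C1-C4 lies further off.

Only the kind of energy changes; level and medium stay B3LYP-D3(BJ)/def2-SVP and the gas phase; the four numbers rest on the structures optimised at B3LYP-D3(BJ)/def2-SVP, on which the harmonic frequencies are computed at the same level; two reaction energies within 1.0 kcal/mol of each other are too close to call; otherwise the more negative one is named as the lower; a reaction energy is, for both members, the difference between the separate, relaxed molecules of the two sides, left-hand side subtracted from right-hand side; free energy is meant at 298.15 K, with each molecule as an ideal gas at 1 atm; a product that is one molecule has less free motion than the two reactants had, and only the free energy counts that loss of entropy.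

The 4-pyridyl member's reaction energy in electronic energy amounts to -63.1 kcal/mol, the trimethylsilyl member's to -66.7 kcal/mol, so that the trimethylsilyl member lies 3.6 kcal/mol lower.

In free energy, -44.6 kcal/mol is computed as the reaction energy of the 4-pyridyl member, -47.9 kcal/mol as that of the trimethylsilyl member; the trimethylsilyl member's reaction energy is the lower of the two, by 3.3 kcal/mol.

Run the trimethylsilyl member's reaction forwards and the 4-pyridyl member's backwards, on paper: the energy of that exchange is the trimethylsilyl member's reaction energy less the 4-pyridyl member's.

On going from electronic energy to free energy the reaction energy of the 4-pyridyl member shifts by +18.5 kcal/mol, the one of the trimethylsilyl member by +18.8 kcal/mol; the difference was -3.6 kcal/mol and becomes -3.3 kcal/mol: a change of 0.3 kcal/mol.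

The count for this class covers 333 pairs built from 229 reactions: a reaction energy shifts by 18.8 kcal/mol in the median, a difference by 0.5 kcal/mol (sizes only); eight in ten differences change by 1.1 kcal/mol at most; a lower member can be named in electronic energy in 217 pairs: in free energy the same member is lower in 201, the other in none, and the call is too close in 16; this pair is part of that count.

If the pair is a new one of this class, the difference in electronic energy serves as the estimate in free energy, to within 1.1 kcal/mol eight times out of ten; of the 217 ranked pairs the ranking survives in 201; one reaction energy alone shifts by 18.8 kcal/mol in the median, at least double the 0.5 kcal/mol of a difference; what is measured is the change of the kind of energy, not the error of the harmonic treatment.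

The rule, applied to this pair, misses by 0.3 kcal/mol, within the 1.1 kcal/mol allowed; the trimethylsilyl member stays the lower member, in electronic energy and in free energy.

How often such an estimate holds was counted on some computed cases of the class; for further cases it may hold less often.

B3LYP-D3(BJ)/def2-SVP puts the electronic reaction energies too low: on the same geometries ωB97M-V/def2-TZVP gives -56.1 kcal/mol for the 4-pyridyl member and -60.8 kcal/mol for the trimethylsilyl member.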